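Which bonds have to be made and broken in `C[S@@:7](=[O:1])[C:5](C)(CCCC#N)[CH3:4]>>C[S:7][OH:1].C[C:5](CCCC#N)=[CH2:4]`, and what sits at the atoms that carry them?

The new bond is H4-O1, and the bonds that break are H4-C4 and C5-S7. As drawn, from left to right, this step is a sulfoxide syn elimination. On the left stands one molecule, a sulfoxide. Its sulfur, S7, carries a methyl group, the oxygen O1 and the carbon C5, and it is drawn with a defined configuration. C5 is bonded to S7, to C4, to a methyl group and to a chain of three methylene groups that ends in a cyano group. C4 is a methyl carbon, and H4 is one of its three hydrogens. On the right stand two molecules. One is methanesulfenic acid, in which S7 bears a methyl group and O1, and O1 bears the former H4; the sulfur-oxygen link, drawn double on the left, is drawn single here. The other is an alkene with C4 as its methylene end: C4-C5 rises to a double bond. In this alkene, C5 carries a methyl group and the chain with the cyano group.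

Both levels are run on one set of geometries, from B3LYP-D3(BJ)/def2-SVP; reaction energies are differences between the separate, relaxed molecules of the two sides; electronic energies in the gas phase are used throughout. This step's reaction energy reads 15.7 kcal/mol at M06-2X/def2-TZVP and 17.5 kcal/mol at ωB97M-V/def2-TZVP: a shift of +1.8 kcal/mol. In this class, with 121 steps counted, the median shift is +1.9 kcal/mol and eight of ten fall between +1.5 kcal/mol and +2.4 kcal/mol; this step, one of those counted, lies inside that span. On a further step of the class, add 1.9 kcal/mol to the value at M06-2X/def2-TZVP, and the result estimates that step's reaction energy at ωB97M-V/def2-TZVP; 0.5 kcal/mol is the margin (how far that span reaches from its median); such a margin covers the move from one level to the other and says nothing of the error left at the second. On this step: 15.7 kcal/mol plus 1.9 kcal/mol gives 17.6 kcal/mol; at ωB97M-V/def2-TZVP the calculation gives 17.5 kcal/mol, 0.1 kcal/mol away, inside the margin; if the 1.9 kcal/mol is left out, the gap comes to 1.8 kcal/mol.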